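`C[C@@:7]12CC[C@@H:6]([CH:1]=[N:9]1)[N:5]=[N:2]2`

Note to self: read the drawing before anything else. C7 carries the methyl group and is bonded to ring nitrogen N9, to N2 and to a methylene carbon. C6 carries one hydrogen and is bonded to N5, to C1 and to the other methylene carbon. N2 and N5 share a double bond, C1 and N9 share another, and these two links plus the two-carbon methylene chain make the three bridges between C7 and C6.

The step as drawn: `C[C@@:7]12CC[C@@H:6]([CH:1]=[N:9]1)[N:5]=[N:2]2>>C[C:7]1=[N:9][CH:1]=[CH:6]CC1.[N:5]#[N:2]`.

The step drawn here, read from left to right, is a retro-Diels-Alder loss of dinitrogen from the bicyclic adduct of an azine and an alkene.

C7-N2 and N5-C6 break, C7-N9 and C6-C1 each rise to a double bond, N2-N5 rises to a triple bond, and C1-N9 drops to a single bond.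

The forecaster reasoned that C7-N2 would lengthen ahead of N5-C6. It reasoned that the methyl group and conjugation toward N9 would stabilize electron deficiency or radical character developing at C7. C6 was thought to get such help through C1 alone. One transition state should stretch both bonds, C7-N2 the more, with no intermediate on the way to the ring and free dinitrogen. The forecaster judged the step strongly downhill with a very stable leaving fragment, so it expected an early transition state. It reasoned that the conjugation gained in the product would lower the barrier below that of a simple saturated azo bridge.

Now along the path. The level is B3LYP-D3(BJ)/def2-SVP in the gas phase and the energies are given in electronic energy, unless something else is named; a barrier is counted from the minimum at the reactant end of the path. The bond orders are of Wiberg's kind, in the IAO basis and the charges are IAO charges. As to the shape of the path, the blind forecast that the path would run in one stage holds: the path has a single stage.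

Take C7-N2 and N5-C6: at 26% of the stretch of the path in which the bonds change the electronic energy at B3LYP-D3(BJ)/def2-SVP in the gas phase is 7.1 kcal/mol above the minimum at the reactant end of the path, with C7-N2 at 1.79 Å (bond order 0.59), N5-C6 at 1.82 Å (0.59).

Where does the transition state lie? The transition state comes at 27% of the stretch of the path in which the bonds change. The blind forecast that the transition state would be early holds: the two breaking bonds have made 38% of their change in bond order at the transition state, on average: by that measure (under 40% early, over 60% late) it is early; where it lies on the way, in per cent of the stretch, is another measure.

Do C7-N2 and N5-C6 change one after the other, or in one go? The blind forecast that C7-N2 would change before N5-C6 along the path does not hold: along the path N5-C6 and C7-N2 change together. At the transition state, N5-C6 and C7-N2 are about equally far along. C7-N2 reaches half of its change at 35% of the stretch of the path in which the bonds change; N5-C6 reaches half of its change at 34% of that stretch.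

The climb to the saddle point comes out as a 10.8 kcal/mol barrier in electronic energy above the minimum at the reactant end of the path at ωB97M-V/def2-TZVP//B3LYP-D3(BJ)/def2-SVP in the gas phase. The path's own number is a 7.1 kcal/mol barrier in electronic energy above the minimum at the reactant end of the path at B3LYP-D3(BJ)/def2-SVP in the gas phase. The blind forecast of 28.0 kcal/mol for the barrier in electronic energy above the minimum at the reactant end of the path at B3LYP-D3(BJ)/def2-SVP in the gas phase came out 20.9 kcal/mol too high.

Next stop, the same two bonds, C7-N2 and N5-C6: at 48% of the stretch of the path in which the bonds change the electronic energy at B3LYP-D3(BJ)/def2-SVP in the gas phase is 1.0 kcal/mol above the minimum at the reactant end of the path, with C7-N2 at 2.00 Å (bond order 0.30), N5-C6 at 2.05 Å (0.30).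

At 48% of that stretch the path is not yet at its end: the energy there lies 35.5 kcal/mol above the minimum at the product end of the path. The step comes out with a -34.5 kcal/mol reaction energy in electronic energy between the minima at the two ends of the path at B3LYP-D3(BJ)/def2-SVP in the gas phase.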